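`C=[CH:7][N:6](N)[C:2](C)=O`

Which bonds have to be made and broken, C2-H7 on one side and C7-H7 and N6-C2 on the other, in `C=[CH:7][N:6](N)[C:2](C)=O>>C[CH:2]=O.C=[C:7]=[N:6]N`, and what margin belongs to a further step of the same class?

The bonds that change in this step: a carbon-hydrogen bond forms, a carbon-hydrogen bond breaks, a carbon-nitrogen bond breaks and a carbon-nitrogen single bond becomes a double bond; the members of its class, steps that start from one molecule, drawn from two public data sets and recomputed here, share this pattern. Membership goes by the changing bonds and by which of them share an atom, not by what else the molecule bears; the largest member has 10 non-hydrogen atoms.

The reactant `C=[CH:7][N:6](N)[C:2](C)=O` is one open-chain molecule, a hydrazine in which N6 carries three groups: an amino group, a vinyl group attached through C7 and an acetyl group attached through C2. C7 bears H7 and is double-bonded to a terminal methylene carbon. C2 bears a methyl group and a doubly bonded oxygen. C7 and C2 are both bonded to N6 and are not bonded to each other. H7 is the one hydrogen among the reacting atoms: C7-H7 breaks and C2-H7 forms. N6-C2 breaks, and this cuts the molecule into two products. N6-C7 rises to a double bond. At the saddle point, C2, H7, C7 and N6 form a ring of four atoms. One product is acetaldehyde, `C[CH:2]=O`, in which C2 now bears the former H7 where it bore N6. The other is `C=[C:7]=[N:6]N`, in which C7 now bears two double bonds, one to N6 and one to the methylene carbon, and no hydrogen.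

In this class one molecule passes through the saddle point; level, geometries and harmonic frequencies: B3LYP-D3(BJ)/def2-SVP; an ideal gas, 298.15 K, 1 atm; barriers count from the minimum at the reactant end of the path. To reach a free energy of activation the electronic barrier is corrected for zero-point energy, for thermal enthalpy and, through minus the temperature times its change, for entropy. For this step the calculation gives 95.7 kcal/mol in electronic energy and 91.2 kcal/mol in free energy: its correction is -4.5 kcal/mol. Counted over 83 of the class's steps, the correction has a median of -3.5 kcal/mol; the middle four fifths reach from -5.1 kcal/mol to -2.4 kcal/mol; the step told here lies inside that range. Taking 3.5 kcal/mol off the electronic barrier of each of these steps gave the one in free energy to within 1.6 kcal/mol in at least four cases in five: the margin to keep. Here: 92.2 kcal/mol with the median correction, 91.2 kcal/mol by the calculation: 1.0 kcal/mol apart, inside the margin.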